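Exam question: in `[H]/[N:8]=[CH:1]\O.C(N[CH:6]=[O:3])[CH3:9]>>O[CH:1]1[NH:8][CH:6]([OH:3])NC[CH2:9]1`, which atom of the terminal methyl group of the formamide, or of the imine group of its partner, is most negative or most positive at the transition state of the three places?

Answer. The partners as drawn are `[H]/[N:8]=[CH:1]\O`, an imine carbon bearing a hydroxyl group, and `C(N[CH:6]=[O:3])[CH3:9]`, a formamide with an ethyl group on nitrogen; the product `O[CH:1]1[NH:8][CH:6]([OH:3])NC[CH2:9]1` is a saturated ring of six atoms with two hydroxyl groups. C1-C9, O3-H9 and C6-N8 form, and C9-H9 breaks. In the calculation, at the reactant end of the path the two partners lie side by side in one complex.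

Atom by atom, the IAO charge, at B3LYP-D3(BJ)/def2-SVP, in e at the reactant end of the path, then at the transition state, then at the product end: C9 -0.39, -0.55, -0.27; H9 0.15, 0.25, 0.34; O3 -0.49, -0.59, -0.56; C6 0.32, 0.30, 0.28; N8 -0.50, -0.33, -0.43; C1 0.23, 0.28, 0.20.

C9 is the carbon of the terminal methyl group and N8 is the imine nitrogen: C9 is more negative at the transition state than at either end of the path: by 0.16 e than at the reactant end, by 0.28 e than at the product end; N8 is more positive at the transition state than at either end of the path: by 0.17 e than at the reactant end, by 0.10 e than at the product end.

Again reactant end, transition state, product end of the path: the Wiberg orders (IAO basis, at B3LYP-D3(BJ)/def2-SVP) of the bonds that change: C1-C9 0.00, 0.22, 0.98; O3-H9 0.00, 0.48, 0.85; C6-N8 0.01, 0.76, 1.00; C9-H9 0.95, 0.39, 0.00; C6-O3 1.70, 1.14, 0.93; C1-N8 1.88, 1.43, 0.97.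

C6 is the formyl carbon, next to the carbonyl oxygen and the amide nitrogen, and C1 is the imine carbon that bears the hydroxyl group: at the transition state C6-N8, which forms, has gone through 75% of its change in bond order, the most among the bonds that form or break, and C1-C9, which forms, through 23%, the least.

Over the bonds that form or break (C1-C9, O3-H9, C6-N8 and C9-H9), and not over those that only change their order, the synchronicity at the transition state comes to 0.81; at 1 all of them would have gone through the same share of their change in bond order.

H9 is the methyl hydrogen that is bonded to the carbonyl oxygen O3 in the product. In the mode that belongs to the single imaginary frequency of 1264i cm-1 at the transition state, C9-H9 and O3-H9 have the largest shares of the stretching of the four forming and breaking bonds: 52% and 48%.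

The Wiberg orders of an atom's own changing bonds, summed at the reactant end of the path, then at the transition state, then at the product end: C9 (C1-C9 and C9-H9): 0.95, 0.61, 0.98, with its lowest value at the transition state; N8 (C6-N8 and C1-N8): 1.89, 2.19, 1.97, with its highest value at the transition state.

Where a labelled atom with two or more changing bonds is more negative at the transition state than at either end of the path, the sum of these bonds' orders is lowest at the transition state, by 0.10 or more against both ends, in 95 of every 100 such atoms in the steps computed for this set as this one was, neither lowest nor highest by that much in 5, and highest in 0; C9 belongs to the 95 with the lowest sum at the transition state.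

For the ring closure through C1-C9 and C6-N8 the calculation finds a barrier in electronic energy above the separated molecules at ωB97M-V/def2-TZVP//B3LYP-D3(BJ)/def2-SVP in the gas phase that comes to 74.2 kcal/mol.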